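Read from the structures as drawn, the step is `C[N+:8](C)([CH2-:6])[CH2:9][CH:1](C)C>>C[N:8](C)[CH3:6].C[C:1](C)=[CH2:9]`. As drawn, from left to right, this step is an alpha',beta elimination of a free ammonium ylide over five centres, the ylide carbon taking the beta hydrogen, giving an alkene and a tertiary amine. The left side is the single molecule `[CH2-:6][N+:8](C)(C)[CH2:9][CH:1](C)C`, in which N8 bears the formal positive charge and C6, a methylene end bonded to N8, bears the formal negative charge. Two methyl groups sit on N8. Another carbon attached to N8, the methylene C9, joins it to C1, and C1 carries two methyl groups beside H1. The right side holds two neutral molecules: the tertiary amine `C[N:8](C)[CH3:6]`, which contains N8 and C6, and the alkene `[CH2:9]=[C:1](C)C`, which contains C1 and C9. H1-C6 is the new bond; H1-C1 breaks, and C9-N8 breaks as well, which separates the two molecules. C1-C9 rises to a double bond, and C6 is now a methyl group on N8. The class is one in which one molecule becomes two; a single level serves throughout, B3LYP-D3(BJ)/def2-SVP in the gas phase, for geometries and harmonic frequencies too; for both reaction energies the reactant side's energy is taken off the product side's: a difference between the separate, relaxed molecules of the two sides; each species counts as an ideal gas at 1 atm, 298.15 K. This step has an electronic reaction energy of -45.8 kcal/mol; in free energy it stands at -60.5 kcal/mol: a correction of -14.7 kcal/mol. The entropy term alone comes to -12.3 kcal/mol: two molecules move and turn freely where one did, and what was vibration is now free motion; zero-point energy and thermal enthalpy make up the other -2.4 kcal/mol of the correction. Whatever the class, over 8,144 computed steps in which one molecule becomes two, the largest with 24 non-hydrogen atoms, the corrections have their median at -15.1 kcal/mol; -17.1 kcal/mol to -13.3 kcal/mol holds four in five; for a similar step of a class not counted here: take 15.1 kcal/mol off its electronic reaction energy; margin 2.0 kcal/mol. The margin is too narrow for some kinds of splitting, though, which take off about 18 kcal/mol. Narrowed to this class (34 counted steps) the median correction is -14.8 kcal/mol and four in five fall between -15.4 kcal/mol and -14.6 kcal/mol; this step's own correction lies inside that range. On a further step of the class the estimate of the reaction energy in free energy is its electronic reaction energy less 14.8 kcal/mol, give or take 0.6 kcal/mol, that range's farthest reach from its median; both margins are on the correction between the two kinds of energy, neither on the level's own error. For this step the count of molecules alone leads to -60.9 kcal/mol, the calculation to -60.5 kcal/mol: a gap of 0.4 kcal/mol, inside the count's margin of 2.0 kcal/mol. With the class known, -45.8 kcal/mol less 14.8 kcal/mol comes to -60.6 kcal/mol, which leaves 0.1 kcal/mol to the computed -60.5 kcal/mol, inside the class's margin of 0.6 kcal/mol; the nearer estimate is the class's.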